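`c1ccc(-c2ccc(OC[C:3](c3nccs3)=[O:4])cc2)cc1.[RuH:1]<-1<-2<-3<-4<-5<-6(<-[cH]7[cH]6[cH]2[cH]3[cH]4[cH]75)[O]CC[NH:5]1C`

A: Beside Ru1 sit the hydrogen H1 and the nitrogen N5, which carries H5 and a methyl group, and an oxygen of the same ligand is tied to N5 by a two-carbon chain: `c1ccc(-c2ccc(OC[C:3](c3nccs3)=[O:4])cc2)cc1.[RuH:1]<-1<-2<-3<-4<-5<-6(<-[cH]7[cH]6[cH]2[cH]3[cH]4[cH]75)[O]CC[NH:5]1C>>c1ccc(-c2ccc(OC[C@H:3](c3nccs3)[OH:4])cc2)cc1.[Ru:1]<-1<-2<-3<-4<-56([O]CC[N:5]6C)<-[cH]6[cH]5[cH]4[cH]3[cH]1[cH]62`

B: In the starting complex Ru1 holds benzene and an amino alkoxide. The partner is a ketone, with C3 bonded to O4, to a thiazole ring and to a methylene group that leads to a biphenyl ether.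

A: What does the drawing make of that pair?

B: The step is the reduction of a carbonyl group by a ruthenium hydride and the amine bound beside it. At the end C3 carries the former H1 and O4 carries the former H5, which gives a secondary alcohol with C3 as its stereocentre, and Ru1 keeps the nitrogen and the oxygen of its ligand.

A: Which bonds change?

B: In the drawing C3-H1 and O4-H5 form while Ru1-H1 and N5-H5 break. OrbMol v2 (a neural network potential) gave both energies and geometries.

A: Do the partners stay together?

B: The two drawn molecules lie together as one complex at the start and at the end.

A: Which way round does the ketone meet the metal?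

B: The aromatic ring on C3 faces the ring ligand of Ru1, and the opposite arrangement was not computed.

A: Do the two hydrogens travel as one?

B: At this saddle point the hydride is the atom on the move, and the proton is still on nitrogen. C3-H1 stands at 1.49 Å in the transition state, and Ru1-H1 measures 1.71 Å at the saddle point. At the saddle point N5-H5 measures 1.03 Å, and O4-H5 stands at 1.79 Å at the transition state. At the transition state O4-C3 stands at 1.25 Å, and Ru1-N5 measures 2.16 Å at the transition state. The angle Ru1-H1-C3 measures 151° at the saddle, and at the saddle point the angle N5-H5-O4 comes to 158°.

A: What of the two ends?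

B: No bond lengths are given for the start and the end, as too few were checked.

A: Is there a stop along the path?

B: The path runs through to the alcohol, and it is less sure that no ion pair, with the hydride alone moved, lies on the way behind a saddle point of its own.

A: And the energies?

B: OrbMol v2 was fitted to ωB97M-V/def2-TZVPD, and a small network taught at that level on similar steps corrected its electronic energies. Zero-point energy is left out of the electronic energies, while a hydrogen moves in this step. Gas-phase electronic energy is meant, measured from the first minimum. The step climbs over a 7.2 kcal/mol barrier. Just one starting conformer and arrangement of the partners was followed. Counted from the start, the final form is 5.0 kcal/mol lower, which leaves a barrier of 12.2 kcal/mol for the way back.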